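`C[C:7]1(C)[C:5](=O)[O:9][C@H:3]1C1CCC1>>C[C:7](C)=[CH:3]C1CCC1.O=[C:5]=[O:9]`

`C[C:7]1(C)[C:5](=O)[O:9][C@@H:3]1c1ccoc1>>C[C:7](C)=[CH:3]c1ccoc1.O=[C:5]=[O:9]`

Taken from left to right as drawn, each of the two reactions is a loss of carbon dioxide from a beta-lactone ([2+2] cycloreversion to an alkene).

One group is swapped between the two structures: the cyclobutyl member has a cyclobutyl group on C3, and the 3-furyl member has a 3-furyl group there. Each left-hand side is one molecule, built on a four-membered ring of C3, O9, C5 and C7. C5 is the carbonyl carbon of that ring, C7 bears two methyl groups, and C3 bears a hydrogen and the swapped group. Each right-hand side is two molecules, an alkene and carbon dioxide. In both reactions, C7-C5 breaks and C3-O9 breaks, and the four-membered ring is gone. C7-C3, drawn single on the left, rises to a double bond in the alkene. O9-C5, drawn single on the left, rises to a double bond in carbon dioxide, which holds C5 and O9. The swapped group stands directly on C3, an atom whose bonds change, on both sides: on the left C3 is a ring atom bonded to O9, and on the right it is the alkene carbon double-bonded to C7. The atoms of the swapped group have no bond on either list of changes.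

What is compared throughout is the reaction energy at B3LYP-D3(BJ)/def2-SVP in the gas phase; lower means more negative or less positive, and a lower member is named only where the two differ by more than 1.0 kcal/mol; a reaction energy is, for both members, the difference between the separate, relaxed molecules of the two sides, left-hand side subtracted from right-hand side; structures are not part of the comparison: reactants and products are those of B3LYP-D3(BJ)/def2-SVP, and so are the harmonic frequencies; the conditions behind a free energy are an ideal gas at 1 atm for each molecule, and 298.15 K; where one molecule becomes two, vibration is traded for the free motion of a further molecule, and the entropy so gained puts the reaction energy in free energy below the electronic one.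

Taken in electronic energy, the reaction energy is -8.3 kcal/mol in the cyclobutyl member's case and -11.6 kcal/mol in the 3-furyl member's; the two differ by 3.3 kcal/mol, with the 3-furyl member the lower.

The cyclobutyl member's reaction energy in free energy amounts to -22.8 kcal/mol, the 3-furyl member's to -25.7 kcal/mol; the difference comes to 2.9 kcal/mol, and the lower value belongs to the 3-furyl member.

Subtracting the cyclobutyl member's reaction energy from the 3-furyl member's gives the energy of a formal exchange: the 3-furyl member's reaction forwards, the cyclobutyl member's backwards.

On going from electronic energy to free energy the reaction energy of the cyclobutyl member shifts by -14.5 kcal/mol, the one of the 3-furyl member by -14.1 kcal/mol; that takes the difference from -3.3 kcal/mol to -2.9 kcal/mol: a change of 0.4 kcal/mol.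

From 106 reactions of this class 196 pairs were formed and counted: the median sizes are 13.7 kcal/mol for the shift of a reaction energy and 0.4 kcal/mol for the change of a difference; in eight pairs out of ten the change stays at 0.7 kcal/mol or less; for the 140 pairs that can be ranked in electronic energy, the ranking in free energy is the same in 133, reversed in none and too close to call in 7; this pair was itself counted for the class.

For a pair of the class that was not counted, the difference in electronic energy is kept as the estimate in free energy, with 0.7 kcal/mol either way covering eight cases out of ten; in 133 of the 140 ranked pairs the lower member stays the same; a difference changes by 0.4 kcal/mol in the median, a reaction energy on its own shifts by 13.7 kcal/mol: at least twice as much; the 0.7 kcal/mol reflects how the differences scatter, not how accurate the harmonic treatment is.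

Carried over unchanged, this pair's difference would be off by 0.4 kcal/mol, within the 0.7 kcal/mol allowed; the ranking is the same both times: the 3-furyl member lies lower in electronic energy and in free energy.

How often such an estimate holds was counted on some computed cases of the class; for further cases it may hold less often.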